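As drawn, the aldehyde `C[CH:1]=[O:3]` carries a methyl group and a hydrogen on its carbonyl carbon C1, which is doubly bonded to O3. The second molecule, `C/[CH:7]=[C:5](/C)N`, has a carbon-carbon double bond between C7 and C5. C7 bears a methyl group and a hydrogen, whereas C5 bears a methyl group and the amino group. The product `C[C@@H:1]1[O:3][C@:5](C)(N)[C@@H:7]1C` is a four-membered ring containing one oxygen. To reach it, C7-C1 forms and C5-O3 forms, while C5-C7 drops to a single bond and C1-O3 drops to a single bond. The whole change reads `C[CH:1]=[O:3].C/[CH:7]=[C:5](/C)N>>C[C@@H:1]1[O:3][C@:5](C)(N)[C@@H:7]1C`. At the transition state the reacting atoms form a ring of four atoms.

From the structures alone, the forecaster reasoned that the amino group on C5 would push its lone pair into the double bond and make C7 the attacking end. It reasoned that C1 would be the receiving end of the aldehyde, and that O3 would take up negative charge once C1 is attacked. The carbon-carbon bond was therefore expected to be made ahead of the carbon-oxygen bond, with the oxygen expected to close onto C5 only afterwards. The forecaster thought that an isolated charge-separated species would find no support without a surrounding medium, so it expected no intermediate but a profile in two stages over one barrier. The forecaster judged that charge separation and the substitution at both reacting carbons should keep the barrier away from the small end of the scale. It expected the transition state to be central in terms of overall progress.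

Two conventions are needed for the walk along the path. For the energies, unless something else is named, an energy here is an electronic energy at B3LYP-D3(BJ)/def2-SVP in the gas phase, and a barrier is counted from the complex of the two partners. For the bonding, by bond order is meant the Wiberg bond order in the IAO basis, by charge the IAO charge.

The place to inspect is the top of the profile, where both new contacts of the four-atom ring can be set side by side: 52% into the stretch of the path in which the bonds change, the electronic energy at B3LYP-D3(BJ)/def2-SVP in the gas phase stands at 33.9 kcal/mol above the complex of the two partners; C7-C1 is 1.68 Å long (bond order 0.75), C5-O3 is 2.35 Å long (0.16). The climb itself comes out as a barrier of 33.9 kcal/mol in electronic energy above the complex of the two partners at B3LYP-D3(BJ)/def2-SVP in the gas phase. On the same geometries, the second functional yields a barrier of 31.5 kcal/mol in electronic energy above the complex of the two partners at ωB97M-V/def2-TZVP//B3LYP-D3(BJ)/def2-SVP in the gas phase. On the height, the blind forecast of 22.0 kcal/mol for the barrier in electronic energy above the complex of the two partners at B3LYP-D3(BJ)/def2-SVP in the gas phase was 11.9 kcal/mol too low. The blind forecast that the transition state would be central holds: judged by how far the bond changes have come, the transition state is central.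

What remains to look at is the contact between the oxygen and the amino-bearing carbon near the product end of the stretch. There, 97% into the stretch of the path in which the bonds change, the electronic energy at B3LYP-D3(BJ)/def2-SVP in the gas phase stands at 6.2 kcal/mol above the complex of the two partners; C7-C1 is 1.54 Å long (bond order 0.97), C5-O3 is 1.65 Å long (0.77). Do the two new bonds change one by one? As to the sequence, the blind forecast that C7-C1 would change before C5-O3 along the path holds: along the path C7-C1 changes before C5-O3. Regarding the form of the profile, the forecast that the path would run in two stages does not hold: the path has a single stage.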